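Look first at what the forecaster had in front of it: the drawn structures and the list of bonds that change, but no number from the calculation. Here is the reaction, and you have the same view: `c1cccc2c1c(ccc2Br)Cn1c(nc2ncccc21)[S:2][C:8]1CCC1.N#C[CH:1]=[CH2:3]>>C1C[C:8]([S:2]c2nc3ncccc3n2Cc2c3c(c(Br)cc2)cccc3)(C1)[CH2:3][CH:1]C#N`. As drawn, the step is an addition of a carbon radical to an alkene that carries an acceptor group. The substrate carries a cyclobutane ring. C8, a member of that ring, bears S2 and the unpaired electron. C3 is the methylene end of the acrylonitrile, and C1 bears the cyano group. C8-C3 forms, C3-C1 becomes a single bond, and in the product the unpaired electron sits on C1.

So what would you reason from these structures? The forecaster reasoned that C8 would attack C3 because this would place the unpaired electron next to the cyano group. It thought the lone pairs on S2 would make the radical nucleophilic. It reasoned that polar charge transfer into the alkene should help at the saddle point. Against this, it expected sulfur to give up some of its stabilisation of the radical on addition. It judged that the heteroaryl group on S2 might draw away spin and electron density. It expected some cost at tertiary C8, which the tied-back ring should reduce. The forecaster reasoned that the step should be clearly exothermic with an early transition state. So it expected a forming bond typical of stabilised carbon radicals adding to activated alkenes. The forecaster thought that dispersion would bind the alkene to the large aromatic substrate. It expected part of that attraction to be lost at the saddle point and the barrier to come out slightly raised. From all this the forecaster inferred a value for the barrier and a value for C8-C3 in the transition structure.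

Now for the calculation. The neural network potential OrbMol v2 gave energies and structures. The scale is gas-phase electronic energy, from the complex of both partners.

How high is the climb? The calculation returns a barrier of 8.0 kcal/mol. The blind forecast of 8.0 kcal/mol for the barrier was right to the printed digit. For the step as a whole, you have a -24.1 kcal/mol reaction energy, from start to end of the path. The barrier is counted from a single conformer and arrangement of the partners, and a lower one is not ruled out.

What do the bonds beside the new one look like? The optimised structures give a C3-C1 length of 1.33 Å at the start of the path, a C3-C1 distance of 1.36 Å in the transition structure and a C3-C1 distance of 1.49 Å at the path's end. On the sulfur side you find an S2-C8 distance of 1.71 Å at the start of the path, an S2-C8 distance of 1.73 Å in the transition structure and an S2-C8 distance of 1.82 Å in the path's last minimum.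

And the new bond itself? Here you see a C8-C3 distance of 1.53 Å at the product end of the path and a C8-C3 distance of 2.25 Å at the saddle. The guess of 2.30 Å for C8-C3 was 0.05 Å too long. The potential was built to copy ωB97M-V with def2-TZVPD.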